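You asked how this amide turns and what the turn costs. Here is the molecule: `COc1ccc(-c2cn[c:7]([NH:2][C:1]([c:3]3[cH:4]cc[o:8]3)=[O:6])n2C)cc1`. Begin at the far left, where a methoxy group sits on a benzene ring. Opposite that group, the benzene ring joins an imidazole ring, which carries a methyl group on one of its nitrogens. C7 lies between the nitrogens of the imidazole ring, and it holds N2. N2 bears H2 and the carbonyl carbon C1. C1 bears O6 and, through C1-C3, a furan ring. In that ring, O8 sits on one side of C3 and C4, with its hydrogen, on the other.

The step is a turn about the bond from carbon to nitrogen in an N-aryl amide. The moving part is C1-N2, with O6 and the furan ring on one end and H2 and the imidazole ring on the other. The source of the coordinates and energies is OrbMol v2, which is a neural network potential. The drawing leaves several things open. Which group lies beside O6 at each end of the turn? Does N2 keep its three bonds in one plane? Does C1-N2 stretch on the way? Does the furan ring stay still, and what becomes of the contact between H2 and O8? How tall is the barrier?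

Take the shape first, reading the three points together. The side of O6 is held by C7 at the start and by H2 at the end. The dihedral angle O6-C1-N2-H2 reads 51° at the saddle, against about 165° at the start and about -15° at the end. The torsion O6-C1-N2-C7 reads -66° in the transition state, against about 10° at the start and about 170° at the end. At the transition state both groups on N2 lean toward O6, one on each face of the carbonyl plane. C1-N2 comes to 1.45 Å in the transition state, against 1.37 Å at the start and 1.38 Å at the end. C1-O6 stands at 1.20 Å at the saddle point, against 1.21 Å at the start and 1.21 Å at the end. The angle sum at N2 goes from 356° at the start to about 325° at the transition state and to 360° at the end. The contact H2···O8 goes from 2.3 Å at the start to 3.5 Å at the transition state and to 4.4 Å at the end. The group joined through C1-C3 turns as well: the twist about C1-C3 (zero when flat) moves from about 0° through about 5° in the transition structure to about 25°. The potential mimics ωB97M-V with def2-TZVPD. Now the energies, read along that one path. The scale is gas-phase electronic energy, from the starting form. The path crosses a saddle point 17.3 kcal/mol above the start. One starting conformer stands behind the barrier. The step ends 3.6 kcal/mol above its start, and the ledger gives 13.7 kcal/mol for the reverse step. Only one of the two ways over the top was computed.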